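In this series one partner stays constant and the other changes at a single place. The constant partner is the diazo ketone `CC(=O)[CH:8]=[N+:4]=[N-:2]`: C8 carries a hydrogen and a carbonyl group that bears a methyl group, and it is joined to N4, with N2 at the end of the chain. The changing partner is a terminal alkyne, in the 2-chlorophenyl member `Clc1ccccc1C[C:1]#[CH:7]`. Here C7 carries a hydrogen and C1 carries a methylene group. In all six members, C1 bears a methylene carbon, C7 a hydrogen, and C8 a hydrogen and a carbonyl carbon. What varies is attached to that methylene carbon, one atom away from C1.

The whole change, for the same member, is `CC(=O)[CH:8]=[N+:4]=[N-:2].Clc1ccccc1C[C:1]#[CH:7]>>CC(=O)[C@@H:8]1[N:4]=[N:2][CH:7]=[C:1]1Cc1ccccc1Cl`. The new bonds are C8-C1 and N2-C7. C8-N4 drops to a single bond, and C1-C7, drawn triple in the alkyne, is drawn double in the product. There, C7 is joined to N2 and C1, N4 is double-bonded to N2, and C8 holds the carbonyl group, a hydrogen, N4 and C1. At the transition state the reacting atoms form a ring of five atoms in every member.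

The members fall into three drawn kinds. Four of them place a ring directly on the methylene group: 2-chlorophenyl, with one chlorine next to the point of attachment; pentafluorophenyl, with five fluorines; 4-fluorophenyl, with one fluorine opposite the point of attachment; and 4-(trifluoromethyl)phenyl, with a trifluoromethyl group in that opposite place. In the benzyl member a second methylene group stands between the first one and a ring that has no further group. In the isopropoxy member the methylene group is bonded to oxygen, and this side chain holds no ring at all.

Every one of these differences lies beyond the methylene carbon on C1. This leaves three questions open. How high is the barrier to the ring closure in each member, and how wide is the spread? What happens to the reaction energy across the same members? And at the transition state, how far have the two new bonds come, and does one of them stand further on than the other?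

Unless something else is named, an energy here is an electronic energy at ωB97M-V/def2-TZVP on geometries from B3LYP-D3(BJ)/def2-SVP in the gas phase and a barrier is counted from the complex of the two partners. Two of the members with a ring on the methylene group make a natural opening pair, and the barrier in electronic energy above the complex of the two partners at ωB97M-V/def2-TZVP//B3LYP-D3(BJ)/def2-SVP in the gas phase for the 2-chlorophenyl member, 24.5 kcal/mol, is lower than that for the pentafluorophenyl member, 25.6 kcal/mol. For the other two members of that kind, the barrier in electronic energy above the complex of the two partners at ωB97M-V/def2-TZVP//B3LYP-D3(BJ)/def2-SVP in the gas phase for the 4-fluorophenyl member, 24.5 kcal/mol, and that for the 4-(trifluoromethyl)phenyl member, 24.7 kcal/mol, are about the same. In the pair that lies outside that kind, the barrier in electronic energy above the complex of the two partners at ωB97M-V/def2-TZVP//B3LYP-D3(BJ)/def2-SVP in the gas phase for the benzyl member, 24.3 kcal/mol, and that for the isopropoxy member, 23.4 kcal/mol, are about the same. Over all six members the calculation gives a range of 2.2 kcal/mol between the lowest and the highest value of the barrier in electronic energy above the complex of the two partners at ωB97M-V/def2-TZVP//B3LYP-D3(BJ)/def2-SVP in the gas phase in the series.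

What does the other end of the path look like? Taking one member from each drawn kind, we begin with the ring that bears five fluorines, which has a reaction energy of -43.3 kcal/mol in electronic energy between the minima at the two ends of the path at ωB97M-V/def2-TZVP//B3LYP-D3(BJ)/def2-SVP in the gas phase for the pentafluorophenyl member. With a second methylene group in the side chain, the computed value is a reaction energy of -43.4 kcal/mol in electronic energy between the minima at the two ends of the path at ωB97M-V/def2-TZVP//B3LYP-D3(BJ)/def2-SVP in the gas phase for the benzyl member. The side chain with oxygen comes out at a reaction energy of -44.4 kcal/mol in electronic energy between the minima at the two ends of the path at ωB97M-V/def2-TZVP//B3LYP-D3(BJ)/def2-SVP in the gas phase for the isopropoxy member.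

The bonds themselves are the next matter. The bond orders are of Wiberg's kind, in the IAO basis and the charges are IAO charges, at B3LYP-D3(BJ)/def2-SVP. As for the place of the saddle point on the path, the transition state is early in all six members. Which of the two new bonds has come further? C8-C1 has made 28% of its change in bond order at the transition state of the 2-chlorophenyl member, and N2-C7 has made 29% of its change in bond order. In the wording of the comparison, N2-C7 and C8-C1 are about equally far along at the transition state of the 2-chlorophenyl member. The ring with five fluorines deserves the same question: C8-C1 has made 30% of its change in bond order at the transition state of the pentafluorophenyl member, and N2-C7 has made 29% of its change in bond order. Its verdict reads alike, for at the transition state of the pentafluorophenyl member, C8-C1 and N2-C7 are about equally far along. The member with oxygen in its side chain belongs to another drawn kind, and at the transition state of the isopropoxy member, C8-C1 and N2-C7 are about equally far along.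

A distance offers a second view of one of these bonds. How far apart are N2 and C7 at the saddle point? The optimised structures have N2-C7 at 2.17 Å at the transition state of the 2-chlorophenyl member, N2-C7 at 2.14 Å at the transition state of the pentafluorophenyl member and N2-C7 at 2.18 Å at the transition state of the isopropoxy member.

How is charge placed on C8 and C7, each of which takes up a new bond, when one member is set against another? The pentafluorophenyl case carries a charge of -0.19 e on C8 at the transition state of the pentafluorophenyl member and a charge of -0.23 e on C7. The benzyl case carries a charge of -0.17 e on C8 at the transition state of the benzyl member and a charge of -0.25 e on C7.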